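In `C[C@H:8]1[C:2](=[O:9])[CH2:7][CH:4]=[C:1]1C1CC1>>C/[CH:8]=[C:1](\C1CC1)[CH:4]=[CH2:7].[C-:2]#[O+:9]`, a methyl group and one hydrogen sit on C8, which stands next to the carbonyl carbon C2, and a cyclopropyl group sits on C1, the neighbour of C8 on its other side. The step drawn here, read from left to right, is a cheletropic loss of carbon monoxide from a cyclic ketone to a diene. The reactant is a ketone with a five-membered ring, and the one double bond of that ring is C1-C4. C4 carries one hydrogen, and C7, the second neighbour of C2, carries two. C8 is a stereocentre. Of the products, `[CH2:7]=[CH:4]/[C:1](=[CH:8]/C)C1CC1` is an open-chain diene whose chain runs C8, C1, C4, C7, with C7 as its methylene end, and `[C-:2]#[O+:9]` is carbon monoxide, drawn with a formal negative charge on C2 and a formal positive charge on O9. Two bonds break, C8-C2 and C7-C2, the two ring bonds of C2. C8-C1 rises to a double bond and C4-C7 rises to a double bond, while C1-C4 drops to a single bond. C2-O9, a double bond in the ketone, is drawn as a triple bond in carbon monoxide. A solvent model enters by single points alone, on the geometries optimised in the gas phase; the level is B3LYP-D3(BJ)/def2-SVP throughout, and the kind of energy is electronic; a barrier is counted from the reactant at its lowest located minimum. This step's barrier stands at 54.6 kcal/mol in a conductor-like polarizable continuum model of acetonitrile and at 56.0 kcal/mol in the SMD (solvation model based on density) continuum model of acetonitrile; the shift with the change of model is +1.4 kcal/mol. With 453 steps of this class counted, the same change of model shifts the barrier by +1.3 kcal/mol in the median, and by +1.0 kcal/mol to +2.1 kcal/mol in eight of ten; this step belongs to those counted and lies within that span. As for a further step of this class, the class's rule gives that step's barrier in the SMD model of acetonitrile as the one in the conductor-like model of acetonitrile plus 1.3 kcal/mol, in most cases within 0.8 kcal/mol (so far does the span reach from its median); no error of a continuum model is in that margin, only the spread of the shift; more than half of the median shift is margin here (0.8 kcal/mol of 1.3 kcal/mol): the direction carries to a further step, the size much less so. With this step's own numbers the rule reads 54.6 kcal/mol plus 1.3 kcal/mol, or 55.9 kcal/mol; the barrier computed in the SMD model of acetonitrile is 56.0 kcal/mol, and that leaves 0.1 kcal/mol, inside the margin; the barrier in the conductor-like model of acetonitrile, left as it is, lies 1.4 kcal/mol from the value computed in the SMD model of acetonitrile.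

How often such an estimate holds was counted on some computed cases of the class; for further cases it may hold less often.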